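`C/[N+:8]([O-:9])=[N:6]/c1ccccc1.[CH:4]#[CH:3]`

Let us draw both molecules on the board and see what sits where. N8 carries a methyl group and the formal positive charge. O9 hangs from N8 and carries the formal negative charge. N6 is double-bonded to N8 and bears a phenyl group. The other molecule is bare: C3 and C4 are joined by a triple bond, and each carries one hydrogen. For names, partner A is `C/[N+:8]([O-:9])=[N:6]/c1ccccc1`, which bears N6, N8 and O9, and partner B is `[CH:4]#[CH:3]`, which bears C3 and C4.

Now we connect the ends. Two bonds have to form, N6-C4 and O9-C3. In the product drawing, N6, N8, O9, C3 and C4 make a ring of five atoms. N6-N8 drops to a single bond, and C4-C3 drops to a double bond.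

What would we anticipate from the drawing alone? The forecaster reasoned that the nitrogen-nitrogen unit would be stiff and the alkyne reluctant to distort. Both alkyne hydrogens should bend out of line. The forecaster judged that a weak orbital match would repay little of this cost. These costs should set the height of the barrier. The forecaster argued that O9 would be the more nucleophilic end with the larger orbital coefficient. O9-C3 should then be the shorter bond and the further developed one. The forecaster expected N6-C4 to trail because a phenyl-bearing nitrogen would have to rehybridize.

Now we go to the saddle point. The optimised structure has 2.13 Å for N6-C4 and 1.92 Å for O9-C3 at the transition state. The forecast of 2.22 Å for N6-C4 is 0.09 Å longer than the calculated value and counts as a hit. At the oxygen end, the forecast of 2.03 Å for O9-C3 is 0.11 Å longer than the calculated value and counts as a hit.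

We also want a measure of how far each bond has come, and here charges are IAO charges and bond orders are Wiberg bond orders in the IAO basis, at B3LYP-D3(BJ)/def2-SVP. The calculation assigns a bond order of 0.37 for N6-C4 at the transition state and a bond order of 0.43 for O9-C3. The three old bonds stand at a bond order of 1.31 for N6-N8, a bond order of 2.45 for C4-C3 and a bond order of 1.21 for N8-O9. The two forming bonds have made 38% of their change in bond order on average, and the saddle point is early. Comparing the two new bonds, the blind forecast that O9-C3 would be further along than N6-C4 at the transition state does not hold: O9-C3 and N6-C4 are about equally far along at the transition state. Along the path the bonds change in one stage.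

Which partner gives electrons? Partner B has given up 0.04 e of charge at the transition state, and partner A has taken up 0.04 e of charge at the transition state.

How high is the climb? We fix our convention on the board: barriers are counted from the separated molecules; unless something else is named they are given in electronic energy, in the gas phase, at ωB97M-V/def2-TZVP//B3LYP-D3(BJ)/def2-SVP. We arrive at a 25.4 kcal/mol barrier in electronic energy above the separated molecules at ωB97M-V/def2-TZVP//B3LYP-D3(BJ)/def2-SVP in the gas phase. The blind forecast of 28.0 kcal/mol for the barrier in electronic energy above the separated molecules at ωB97M-V/def2-TZVP//B3LYP-D3(BJ)/def2-SVP in the gas phase lies 2.6 kcal/mol over the calculated value.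

What does it cost to bend each partner into shape? The electronic distortion energy of partner B at B3LYP-D3(BJ)/def2-SVP in the gas phase, 11.0 kcal/mol, is smaller than that of partner A, 23.2 kcal/mol. The 23.2 kcal/mol of electronic energy to distort partner A, the 11.0 kcal/mol of electronic energy to distort partner B and the electronic interaction energy of -12.9 kcal/mol between them add up to the barrier of 21.3 kcal/mol in electronic energy above the separated molecules at B3LYP-D3(BJ)/def2-SVP in the gas phase.

Where does the step end? The calculation places its end at a -35.1 kcal/mol reaction energy in electronic energy between the separate, relaxed molecules of the two sides at ωB97M-V/def2-TZVP//B3LYP-D3(BJ)/def2-SVP in the gas phase.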